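`N/[N:7]=[CH:4]/[CH:3]=O`

Four atoms, C3, C4, N7 and H3, make up the ring at the saddle point of `N/[N:7]=[CH:4]/[CH:3]=O>>N[NH:7][CH:4]=[C:3]=O`. H3 starts on C3 and ends on N7. The N7-H3 bond forms and the C3-H3 bond breaks. C3-C4 rises to a double bond, and C4-N7 drops to a single bond. In the drawn product C3 carries double bonds to both C4 and its oxygen.

What does this shift of a hydrogen cost? A careful reader asks at once: cost at which level? The saddle point and the minima on both sides were optimised at B3LYP-D3(BJ)/def2-SVP, and every other level here is a single point on those geometries. Three things have to be known. How high is the barrier at the level of the geometry? What do the other levels give for these same structures? How large is each difference, and in which direction does it run?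

The level is B3LYP-D3(BJ)/def2-SVP in the gas phase and the energies are given in electronic energy, unless something else is named; a barrier is counted from the minimum at the reactant end of the path. The starting figure for the step is a barrier in electronic energy above the minimum at the reactant end of the path at B3LYP-D3(BJ)/def2-SVP in the gas phase that comes to 71.0 kcal/mol. Is that figure tied to its level? A level on the same basis set comes next, and it returns a barrier in electronic energy above the minimum at the reactant end of the path at B3LYP/def2-SVP//B3LYP-D3(BJ)/def2-SVP in the gas phase that comes to 71.3 kcal/mol. Two levels with another basis set and other functionals remain to be asked. One of them gives a barrier in electronic energy above the minimum at the reactant end of the path at M06-2X/def2-TZVP//B3LYP-D3(BJ)/def2-SVP in the gas phase that comes to 75.9 kcal/mol. The other gives a barrier in electronic energy above the minimum at the reactant end of the path at ωB97M-V/def2-TZVP//B3LYP-D3(BJ)/def2-SVP in the gas phase that comes to 74.7 kcal/mol.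

The barrier leaves one question open: how far apart do the two ends of the path lie at each level? First comes a 25.0 kcal/mol reaction energy in electronic energy between the minima at the two ends of the path at B3LYP-D3(BJ)/def2-SVP in the gas phase. Then comes a 25.1 kcal/mol reaction energy in electronic energy between the minima at the two ends of the path at B3LYP/def2-SVP//B3LYP-D3(BJ)/def2-SVP in the gas phase. The remaining two levels bring a 20.3 kcal/mol reaction energy in electronic energy between the minima at the two ends of the path at M06-2X/def2-TZVP//B3LYP-D3(BJ)/def2-SVP in the gas phase and a 20.3 kcal/mol reaction energy in electronic energy between the minima at the two ends of the path at ωB97M-V/def2-TZVP//B3LYP-D3(BJ)/def2-SVP in the gas phase.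

Now the last of the three questions, asked of the barrier alone and with the levels in the same order: what separates each of them from the level of the geometry? Taking the level on the same basis set, going from B3LYP-D3(BJ)/def2-SVP to B3LYP/def2-SVP//B3LYP-D3(BJ)/def2-SVP, in electronic energy in the gas phase, moves the barrier, counted from the minimum at the reactant end of the path, by 0.3 kcal/mol, which counts as about the same. Next, going from B3LYP-D3(BJ)/def2-SVP to M06-2X/def2-TZVP//B3LYP-D3(BJ)/def2-SVP, in electronic energy in the gas phase, raises the barrier, counted from the minimum at the reactant end of the path, by 4.9 kcal/mol. Finally, going from B3LYP-D3(BJ)/def2-SVP to ωB97M-V/def2-TZVP//B3LYP-D3(BJ)/def2-SVP, in electronic energy in the gas phase, raises the barrier, counted from the minimum at the reactant end of the path, by 3.7 kcal/mol.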